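Notes on this step, starting with what sits at the reacting atoms in `Fc1cccc([CH:2]=[CH2:4])c1.C[C:7](=[O:10])[O:9][OH:1]>>Fc1cccc([C@@H:2]2[CH2:4][O:1]2)c1.C[C:7]([OH:10])=[O:9]`.

The step drawn here, read from left to right, is an epoxidation of an alkene by a peracid (the Prilezhaev reaction).

The alkene is `[CH2:4]=[CH:2]c1cccc(F)c1`. Its double bond runs between C2 and C4. C2 carries one hydrogen and the benzene ring; C4 is the methylene end, with two hydrogens and no other substituent. The ring also carries a fluorine, meta to the vinyl group, two ring bonds away from the ring carbon that holds C2.

The peracid is `C[C:7](=[O:10])[O:9][OH:1]`. Going along the chain: a methyl group sits on C7, C7 has a double bond to O10 and a single bond to O9, O9 is joined to O1, and O1 is joined to H1. O1 is the outer oxygen of the peroxide link and holds only O9 and H1. O10 is the carbonyl oxygen and bears no hydrogen.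

Now the changes, peracid side. The O1-O9 bond breaks and the O1-H1 bond breaks. The H1-O10 bond forms, which places H1 on the carbonyl oxygen. At C7 the two oxygens swap roles: C7-O10 drops to a single bond, and O9-C7 rises to a double bond.

Alkene side: the C2-O1 bond forms, the C4-O1 bond forms, and C4-C2 drops to a single bond. O1 is therefore the one oxygen handed over from the peracid to the alkene. The methyl group on C7 and the fluorinated benzene ring have no bond that changes.

New in `Fc1cccc([C@@H]2CO2)c1` is a three-membered ring of two carbons and one oxygen, with the benzene ring still on one of its carbons. What remains of the peracid is `CC(=O)O`.

Counted from the separated molecules; in this class two molecules meet at the saddle point; all at B3LYP-D3(BJ)/def2-SVP, geometries and harmonic frequencies too, as ideal gases at 298.15 K and 1 atm each. Added here are the changes in zero-point energy and thermal enthalpy and the entropy term, which is minus the temperature times the change in entropy. The barrier goes from 12.9 kcal/mol in electronic energy to 23.4 kcal/mol in free energy: by +10.5 kcal/mol. By itself the entropy term is +10.6 kcal/mol: two molecules that moved freely are one unit at the saddle point, and that motion is now vibration. Four in five of 177 counted reactions of the class show a correction from +10.2 kcal/mol to +11.8 kcal/mol, median +10.8 kcal/mol; here it lies inside that range. For a further reaction of the class: its electronic barrier plus 10.8 kcal/mol, margin 1.0 kcal/mol: enough in at least four of five counted reactions. This reaction's own sum, 23.7 kcal/mol, misses the computed 23.4 kcal/mol by 0.3 kcal/mol: inside the margin.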